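`[BH3-:8][NH3+:9].C/[N:6]=[CH:5]/c1ccoc1`

The bonds H9-N6 and H8-C5 have to be made, and the bonds H9-N9 and B8-H8 have to be broken, in the reaction `[BH3-:8][NH3+:9].C/[N:6]=[CH:5]/c1ccoc1>>[BH2:8][NH2:9].C[NH:6][CH2:5]c1ccoc1`. As drawn, from left to right, this step is a transfer of two hydrogens from an amine borane to an imine. The amine borane `[BH3-:8][NH3+:9]` has a formal negative charge on B8 and a formal positive charge on N9, and each of these two atoms bears three hydrogens: H8 is one of those on B8, and H9 is one of those on N9. The imine `C/[N:6]=[CH:5]/c1ccoc1` has a methyl group on N6, while C5 bears one hydrogen and a furan ring, a five-membered ring with one oxygen, joined through a ring carbon that is not adjacent to that oxygen. Two molecules stand on the product side. The first, `[BH2:8][NH2:9]`, is aminoborane, in which B8 and N9 bear two hydrogens each and neither atom carries a formal charge. The second, `C[NH:6][CH2:5]c1ccoc1`, is a secondary amine. H9 passes from N9 to N6, where it joins the methyl group and C5. H8 passes from B8 to C5, which then bears two hydrogens besides the furan ring and N6. The two hydrogens end on the two atoms of the imine double bond, and C5-N6 drops to a single bond. By reaction energy is meant the difference between the separate, relaxed molecules of the two sides; the comparison is of electronic energies in the gas phase; the geometries come from B3LYP-D3(BJ)/def2-SVP and stay the same at both levels. This step's reaction energy reads -23.3 kcal/mol at B3LYP-D3(BJ)/def2-SVP and -22.7 kcal/mol at B3LYP-D3(BJ)/def2-TZVP; the shift is +0.6 kcal/mol. For this class (127 counted steps), the shift has a median of +1.1 kcal/mol, eight of ten from +0.5 kcal/mol to +1.8 kcal/mol; this step is among those counted and lies inside that span. For a further step in this class, the reaction energy at B3LYP-D3(BJ)/def2-TZVP is estimated as the one at B3LYP-D3(BJ)/def2-SVP plus 1.1 kcal/mol, usually to within 0.7 kcal/mol, that span's farthest reach from its median; what the margin covers is the shift's spread among the counted steps, not the error of either level. On this step: -23.3 kcal/mol plus 1.1 kcal/mol gives -22.2 kcal/mol, where B3LYP-D3(BJ)/def2-TZVP gives -22.7 kcal/mol, 0.5 kcal/mol away, inside the margin.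

How often such an estimate holds was counted on some computed cases of the class; for further cases it may hold less often.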